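Exam question: what happens, bond by bond, in the step `C1C[N+:5]([O-:1])=[CH:4]C1.FC(F)(F)[N:6]=[CH2:8]>>FC(F)(F)[N:6]1[O:1][N:5]2CCC[C@H:4]2[CH2:8]1`?

Two bonds have to form, C4-C8 and O1-N6, and no bond breaks; C4-N5 drops to a single bond and C8-N6 drops to a single bond. As drawn, from left to right, this step is a 1,3-dipolar cycloaddition of a nitrone to an imine. This way round is computed here as a rival to the other one; whether partners of these two kinds take it in an experiment is not said here. Partner A is `[O-:1][N+:5]1=[CH:4]CCC1`, which bears O1, C4 and N5, and partner B is `[CH2:8]=[N:6]C(F)(F)F`, which bears N6 and C8. Partner A is a five-membered ring. O1 carries the formal negative charge and N5 the formal positive one, and C4 bears one hydrogen and is joined to N5 by the double bond. On the other side, N6 bears the trifluoromethyl group and C8 is a methylene end. The product, `FC(F)(F)N1C[C@@H]2CCCN2O1`, holds two five-membered rings that share one bond.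

Do the two new bonds arise in one event, or does the path pass through an intermediate? The path has a single stage, and its transition state is exo. The charges are IAO charges and the bond orders are of Wiberg's kind, in the IAO basis, at B3LYP-D3(BJ)/def2-SVP.

How long are the new bonds at that point? The saddle point shows 1.82 Å for C4-C8 and 2.25 Å for O1-N6 at the transition state. Against these, the product end has C4-C8 measuring 1.56 Å at the product end of the path and O1-N6 measuring 1.53 Å. Which of the two has come further? In bond order, the bond order of C4-C8 at the transition state, 0.62, is larger than that of O1-N6, 0.28. C4-C8 has covered 65% of the way to its product bond order at the transition state, while O1-N6 has covered 30% of the way to its product bond order. Along the path O1-N6 lags behind C4-C8. How do the two drawn double bonds stand there? The saddle point has C4-N5 with a bond order of 1.16 at the transition state and C8-N6 with a bond order of 1.36. Where does the saddle point lie on the path? The two forming bonds have made 47% of their change in bond order on average, and the saddle point is central.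

Where does charge move at the reacting ends? The path starts with O1 with a charge of -0.51 e at the reactant end of the path and reaches O1 with a charge of -0.30 e at the transition state. On partner B it starts with C8 with a charge of -0.03 e at the reactant end of the path and reaches C8 with a charge of -0.14 e at the transition state.

Energies come next: unless something else is named, an energy here is a free energy (low modes after Grimme, 1 atm) at PBE0-D3(BJ)/def2-TZVP on geometries from B3LYP-D3(BJ)/def2-SVP in the gas phase, and a barrier is counted from the separated molecules. What does it cost to bend each partner into shape? The electronic distortion energy of partner A at B3LYP-D3(BJ)/def2-SVP in the gas phase, 18.1 kcal/mol, and that of partner B, 17.8 kcal/mol, are about the same. The 18.1 kcal/mol of electronic energy to distort partner A, the 17.8 kcal/mol of electronic energy to distort partner B and the electronic interaction energy of -28.0 kcal/mol between them add up to the barrier of 7.9 kcal/mol in electronic energy above the separated molecules at B3LYP-D3(BJ)/def2-SVP in the gas phase.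

How high is the climb in free energy, and where does the step end? The calculation gives a 26.0 kcal/mol barrier in free energy (low modes after Grimme, 1 atm) above the separated molecules at PBE0-D3(BJ)/def2-TZVP//B3LYP-D3(BJ)/def2-SVP in the gas phase. The step ends with a reaction energy in free energy (low modes after Grimme, 1 atm) between the separate, relaxed molecules of the two sides at PBE0-D3(BJ)/def2-TZVP//B3LYP-D3(BJ)/def2-SVP in the gas phase that comes to 18.7 kcal/mol.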